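The forecaster had the structures, the bonds that change, and the level and medium of the calculation, and it had no number from that calculation. The step as drawn is `C/[CH:7]=[CH:4]\[CH:1]=[CH2:6].N#C[C:2]#[C:8]C#N>>C[C@@H:7]1[CH:4]=[CH:1][CH2:6][C:2](C#N)=[C:8]1C#N`. The step drawn here, read from left to right, is a Diels-Alder reaction with an alkyne as the dienophile. Of the two molecules, partner A is `[CH2:6]=[CH:1]/[CH:4]=[CH:7]\C`, which bears C1, C4, C6 and C7, and partner B is `N#C[C:2]#[C:8]C#N`, which bears C2 and C8.

Partner A is a chain of four carbons in a row, C7, C4, C1 and C6, with double bonds at C7-C4 and C1-C6. C6 is a bare methylene end, and C7 carries the methyl group. Partner B has a cyano group on each of C2 and C8, and these two carbons share a triple bond. Two bonds form, C6-C2 and C7-C8, and the product has a six-membered ring. C1-C4 rises to a double bond. C6-C1 and C4-C7 drop to single bonds, and C2-C8 ends up as a double bond.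

The forecaster reasoned that the two cyano groups would make partner B strongly electron-poor, with electrons flowing into it from partner A. It concluded that the reaction should run strongly downhill, and that the transition state should therefore come early, with both new bonds still long. The forecaster argued that the methyl group on C7 would press against the inner hydrogen on C6 and stand in the way of C8. It reasoned that C6 would also carry the larger frontier coefficient. The forecaster expected C6 to bond to C2 at the shorter distance, and C7 should stay further from C8. For the barrier, the forecaster reasoned that bringing two molecules together would cost freedom of motion on top of the electronic barrier, and that the methyl group would add to the bill.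

Now the calculation, one question at a time. What I want first is the distance between the carbons that have to meet. The optimised saddle point has C6-C2 at 2.27 Å at the transition state. The forecast of 2.20 Å for C6-C2 proved 0.07 Å too short, which counts as a hit. For the other new bond, the structure has C7-C8 at 2.38 Å. The forecast of 2.36 Å for C7-C8 proved 0.02 Å too short, which counts as a hit. C7-C8 at the transition state, 2.38 Å, is longer than C6-C2, 2.27 Å. Set beside those, the path closes with C6-C2 at 1.51 Å at the product end of the path and C7-C8 at 1.52 Å.

Distances alone leave open how much of each change is done. Charges are IAO charges and bond orders are Wiberg bond orders in the IAO basis, at B3LYP-D3(BJ)/def2-SVP. The two new bonds show C6-C2 with a bond order of 0.29 at the transition state and C7-C8 with a bond order of 0.24. The bonds of the old chain show C1-C4 with a bond order of 1.34, C6-C1 with a bond order of 1.55 and C4-C7 with a bond order of 1.53. Between the alkyne carbons the structure has C2-C8 with a bond order of 2.22. C6-C2 has made 28% of its change in bond order, and C7-C8 has made 24% of its change in bond order. On average the two forming bonds stand at 26% of their change in bond order. The blind forecast that the transition state would be early holds: the transition state is early. Along the path the bonds change in one stage, and the step has a synchronicity of 0.92 at the transition state.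

Next come the frontier orbitals, where the gap from the HOMO of partner A to the LUMO of partner B at B3LYP-D3(BJ)/def2-SVP, 3.0 eV, is smaller than the gap from the HOMO of partner B to the LUMO of partner A at B3LYP-D3(BJ)/def2-SVP, 8.3 eV.

That leaves what the step costs. Unless something else is named, an energy here is a free energy (harmonic, 1 M) at ωB97M-V/def2-TZVP on geometries from B3LYP-D3(BJ)/def2-SVP in the gas phase and a barrier is counted from the separated molecules. Getting the partners into shape comes first: the electronic distortion energy of partner A at B3LYP-D3(BJ)/def2-SVP in the gas phase, 19.0 kcal/mol, is larger than that of partner B, 15.8 kcal/mol. Set against this stands an electronic interaction energy of -19.8 kcal/mol between the two distorted partners at the transition state at B3LYP-D3(BJ)/def2-SVP in the gas phase. For the overall step, the calculation has a reaction energy that comes to -56.8 kcal/mol in free energy (harmonic, 1 M) between the separate, relaxed molecules of the two sides at ωB97M-V/def2-TZVP//B3LYP-D3(BJ)/def2-SVP in the gas phase. The first figure for the climb is a 14.9 kcal/mol barrier in electronic energy above the separated molecules at B3LYP-D3(BJ)/def2-SVP in the gas phase. The figure to carry away is a 29.6 kcal/mol barrier in free energy (harmonic, 1 M) above the separated molecules at ωB97M-V/def2-TZVP//B3LYP-D3(BJ)/def2-SVP in the gas phase. The blind forecast of 30.0 kcal/mol for the barrier in free energy (harmonic, 1 M) above the separated molecules at ωB97M-V/def2-TZVP//B3LYP-D3(BJ)/def2-SVP in the gas phase proved 0.4 kcal/mol too high, which counts as a hit.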